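`C/[CH:9]=[CH:2]\N.C=[CH:5][NH2:3]`

Look at the bonds that have to be made and broken. C9-C5 forms, C2-N3 forms, and N3-C5 breaks. You can read all of this off the labelled reaction, `C/[CH:9]=[CH:2]\N.C=[CH:5][NH2:3]>>C=[CH:5][CH:9](C)[CH:2](N)[NH2:3]`.

Who are the players? One is `C/[CH:9]=[CH:2]\N`, a double bond with a methyl group on C9 and an amino group on C2. The other is `C=[CH:5][NH2:3]`, where the amino nitrogen N3 sits on the vinyl carbon C5. In the product `C=[CH:5][CH:9](C)[CH:2](N)[NH2:3]` the vinyl group has been handed to C9 and the amino group N3 to C2. C2 now carries two amino groups. C2-C9 drops to a single bond.

What does the saddle point look like? The reacting atoms C9, C2, N3 and C5 form a ring of four atoms there. The saddle point and the minima on both sides of it were optimised at B3LYP-D3(BJ)/def2-SVP, and every other level you will meet is a single point on those structures.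

Now the open questions. How high is the climb to this four-membered ring? How does the number differ when you ask another level? And what does the dispersion term contribute?

You need a convention before any energy: barriers are counted from the separated molecules; unless something else is named they are given in electronic energy, in the gas phase, at B3LYP-D3(BJ)/def2-SVP.

At the geometry's own level you get a 55.8 kcal/mol barrier in electronic energy above the separated molecules at B3LYP-D3(BJ)/def2-SVP in the gas phase. Take the dispersion term away and the computed result is a 62.0 kcal/mol barrier in electronic energy above the separated molecules at B3LYP/def2-SVP//B3LYP-D3(BJ)/def2-SVP in the gas phase. Next in line stands a 59.8 kcal/mol barrier in electronic energy above the separated molecules at M06-2X/def2-TZVP//B3LYP-D3(BJ)/def2-SVP in the gas phase. The last level on our list yields a 58.6 kcal/mol barrier in electronic energy above the separated molecules at ωB97M-V/def2-TZVP//B3LYP-D3(BJ)/def2-SVP in the gas phase.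

What about the dispersion term by itself? Here, at B3LYP-D3(BJ)/def2-SVP, in electronic energy, the D3(BJ) dispersion term lowers the barrier, counted from the separated molecules, by 6.2 kcal/mol.

Then the shifts, in the same order of levels. Set against B3LYP-D3(BJ)/def2-SVP, M06-2X/def2-TZVP//B3LYP-D3(BJ)/def2-SVP raises the barrier, counted from the separated molecules, by 4.0 kcal/mol, both in electronic energy in the gas phase. Set against B3LYP-D3(BJ)/def2-SVP, ωB97M-V/def2-TZVP//B3LYP-D3(BJ)/def2-SVP raises the barrier, counted from the separated molecules, by 2.9 kcal/mol, both in electronic energy in the gas phase.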